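What could the forecaster see, and what was hidden from it? It saw the reactant `C=[C:1]=[C:8]=[CH:9][CH:6]=O` and the product `C=[C:1]([C:8]#[CH:9])[CH:6]=O`, the list of bonds that change, and the method by which the step was to be treated. It saw no energy, no distance and no bond order. From the drawings alone anyone can read this: the formyl carbon C6 sits on C9, the end of a chain of cumulated double bonds, and in the product it sits on C1, two atoms along that chain. C6-C9 breaks and C6-C1 forms. The carbon between them, C8, is bonded to both ends, so C6, C9, C8 and C1 make up a ring of four atoms as the group passes over.

How does one get from there to numbers? The forecaster pictured a bridged arrangement in which C6 would be bonded partly to C9 and partly to C1. It reasoned that the orbital overlap in such a bridge should be poor. It thought that the carbonyl group could give the migrating carbon scant help on the way. The forecaster argued that the ends of a straight chain would lie too widely apart for C6 to reach across, so that the chain would have to bend. The barrier was therefore expected to lie above what pericyclic reactions usually ask. As to geometry, the forecaster judged C9 and C1 to be carbons of alike character in one chain, so it expected a bridge close to symmetric. The forming bond was expected to be somewhat the longer of the two partial bonds. The forecaster assumed that the product would lie below the reactant in energy, and it thought that this could pull the saddle point toward the reactant side. Its final guess was nevertheless that the transition state would be central.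

What has to be known before anything else is whether there is one proper saddle point at all. The optimised structure has a single imaginary frequency of 790i cm-1, and along the path the bonds change in one stage.

Where does C6 stand in it? Start with the bond that breaks, which in the calculation has C6-C9 measuring 1.48 Å at the reactant end of the path. At the saddle point one finds C6-C9 measuring 1.98 Å at the transition state. The forecast of 1.98 Å for C6-C9 is exactly the calculated value and counts as a hit. The other contact of C6 is the new one, with C6-C1 measuring 2.01 Å. For this distance, the forecast of 2.05 Å for C6-C1 is 0.04 Å longer than the calculated value and counts as a hit. The path then ends with C6-C1 measuring 1.50 Å at the product end of the path.

Distances tell where the atoms are; how much bonding is there? One convention is needed: the bond orders are of Wiberg's kind, in the IAO basis and the charges are IAO charges, at B3LYP-D3(BJ)/def2-SVP. The bridge carries a C6-C1 bond order of 0.40 at the transition state and a C6-C9 bond order of 0.43. Along the chain the computed values are a C9-C8 bond order of 2.12 and a C8-C1 bond order of 1.43. Counted as progress, the two forming and breaking bonds have made 49% of their change in bond order on average. On the place of the saddle point along the path, the blind forecast that the transition state would be central holds: the saddle point is central.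

What remains is the height. A second convention comes in here: unless something else is named, an energy here is an electronic energy at ωB97M-V/def2-TZVP on geometries from B3LYP-D3(BJ)/def2-SVP in the gas phase, and a barrier is counted from the minimum at the reactant end of the path. The end points of the path differ by a reaction energy in electronic energy between the minima at the two ends of the path at ωB97M-V/def2-TZVP//B3LYP-D3(BJ)/def2-SVP in the gas phase that comes to -7.6 kcal/mol. The climb to the bridged structure comes out as a 62.9 kcal/mol barrier in electronic energy above the minimum at the reactant end of the path at ωB97M-V/def2-TZVP//B3LYP-D3(BJ)/def2-SVP in the gas phase. Against that number, the blind forecast of 43.0 kcal/mol for the barrier in electronic energy above the minimum at the reactant end of the path at ωB97M-V/def2-TZVP//B3LYP-D3(BJ)/def2-SVP in the gas phase lies 19.9 kcal/mol under the calculated value.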